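The bonds to be made in `COC(=O)[N-:7]/[N+:9](C)=[N:1]/C.C[C:4]#[CH:6]>>COC(=O)[N:7]1[N:9](C)[N:1](C)[CH:6]=[C:4]1C` are N1-C6 and N7-C4. N1-N9, drawn as a double bond, drops to a single bond, and C6-C4 goes from the triple bond of the alkyne to the double bond of the product. N7 carries the ester group and the formal negative charge, N9 carries a methyl group and the formal positive charge, and N1 carries a second methyl group. C4 bears the methyl group of the alkyne, and C6 bears its hydrogen. The product is a five-membered ring of N7, N9, N1, C6 and C4, with the ester group still on N7. As drawn, from left to right, this step is a 1,3-dipolar cycloaddition of an azimine to an alkyne.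

At the saddle point the reacting atoms form a ring of five atoms. That saddle point and the minima on both sides were optimised at B3LYP-D3(BJ)/def2-SVP, and every other level is a single point on those geometries. How high is the barrier at the level of the geometry? What number does each single point give for it, and how far does each stand from the geometry's own level? What reaction energy does each level assign to the step?

For the energies, what follows is electronic energy at B3LYP-D3(BJ)/def2-SVP in the gas phase wherever nothing else is named, with each barrier counted from the separated molecules. Passing the saddle point costs a 6.1 kcal/mol barrier in electronic energy above the separated molecules at B3LYP-D3(BJ)/def2-SVP in the gas phase. The first single point swaps the basis set and returns a 5.2 kcal/mol barrier in electronic energy above the separated molecules at B3LYP-D3(BJ)/6-31G(d)//B3LYP-D3(BJ)/def2-SVP in the gas phase. A different pairing of functional and basis set gives a 12.4 kcal/mol barrier in electronic energy above the separated molecules at M06-2X/def2-TZVP//B3LYP-D3(BJ)/def2-SVP in the gas phase. A third pairing gives a 12.3 kcal/mol barrier in electronic energy above the separated molecules at ωB97M-V/def2-TZVP//B3LYP-D3(BJ)/def2-SVP in the gas phase.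

Now the two sides of the reaction. The level of the geometry assigns the step a -64.1 kcal/mol reaction energy in electronic energy between the separate, relaxed molecules of the two sides at B3LYP-D3(BJ)/def2-SVP in the gas phase. The swapped basis set returns a -63.4 kcal/mol reaction energy in electronic energy between the separate, relaxed molecules of the two sides at B3LYP-D3(BJ)/6-31G(d)//B3LYP-D3(BJ)/def2-SVP in the gas phase. The second pairing gives a -60.9 kcal/mol reaction energy in electronic energy between the separate, relaxed molecules of the two sides at M06-2X/def2-TZVP//B3LYP-D3(BJ)/def2-SVP in the gas phase. The third pairing gives a -62.3 kcal/mol reaction energy in electronic energy between the separate, relaxed molecules of the two sides at ωB97M-V/def2-TZVP//B3LYP-D3(BJ)/def2-SVP in the gas phase.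

Back at the saddle point, the single points can be placed one by one beside the barrier of the geometry's own level. For the swapped basis set, set against B3LYP-D3(BJ)/def2-SVP, B3LYP-D3(BJ)/6-31G(d)//B3LYP-D3(BJ)/def2-SVP moves the barrier, counted from the separated molecules, by 0.9 kcal/mol, which counts as about the same, both in electronic energy in the gas phase. For the second pairing, set against B3LYP-D3(BJ)/def2-SVP, M06-2X/def2-TZVP//B3LYP-D3(BJ)/def2-SVP raises the barrier, counted from the separated molecules, by 6.3 kcal/mol, both in electronic energy in the gas phase. For the third pairing, set against B3LYP-D3(BJ)/def2-SVP, ωB97M-V/def2-TZVP//B3LYP-D3(BJ)/def2-SVP raises the barrier, counted from the separated molecules, by 6.1 kcal/mol, both in electronic energy in the gas phase.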